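`C[C:8](=[CH2:6])[CH-:1][N+:5](c1ccc(C#N)cc1)=[CH2:4]>>C[C:8]1=[CH:1][N:5](c2ccc(C#N)cc2)[CH2:4][CH2:6]1`

`C[C:8](=[CH2:6])[CH-:1][N+:5](c1cccc(C#N)c1)=[CH2:4]>>C[C:8]1=[CH:1][N:5](c2cccc(C#N)c2)[CH2:4][CH2:6]1`

The two reactions shown share their class: either one, taken from left to right as drawn, is a 1,5-electrocyclisation of a C-vinyl azomethine ylide.

Both reactions, the 4-cyanophenyl member and the 3-cyanophenyl member alike, are built on one reacting chain of five atoms, C6, C8, C1, N5 and C4, with a methyl group on C8 and a cyano-bearing phenyl ring on N5. On the left-hand side of each stands an open-chain ylide: C6 is a methylene end double-bonded to C8, C1 bears a formal negative charge, N5 bears a formal positive charge, and C4 is a methylene end double-bonded to N5. On the right-hand side of each stands a neutral five-membered ring with one nitrogen in it. Its ring atoms are N5, C1, C8, C6 and C4. The right-hand side has one bond that the left-hand side lacks: C4-C6 forms and closes the ring. C1-C8 rises to a double bond, N5-C4 drops to a single bond, and C8-C6 drops to a single bond. Neither formal charge remains. The two members differ in the group on N5. That phenyl ring is bonded on both sides of each reaction to N5, an atom whose bonds change, and the cyano group stands further off: para to the ring carbon bonded to N5 in the 4-cyanophenyl member, meta to it in the 3-cyanophenyl member.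

Neither the level nor the medium changes: each number is a reaction energy at B3LYP-D3(BJ)/def2-SVP in the gas phase; a reaction energy is, for both members, the difference between the reactant and the product, each at its lowest located minimum, left-hand side subtracted from right-hand side; which member has the lower, that is the more negative, reaction energy is said only for differences above 1.0 kcal/mol; reactants and products keep the structures optimised at B3LYP-D3(BJ)/def2-SVP, where their harmonic frequencies are computed as well; a molecule's zero-point-corrected energy takes in, beside the electronic energy, the energy that its harmonic vibrations keep at absolute zero.

The 4-cyanophenyl member's reaction energy in electronic energy amounts to -49.7 kcal/mol, the 3-cyanophenyl member's to -48.0 kcal/mol: the 4-cyanophenyl member is lower in reaction energy by 1.7 kcal/mol.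

In the zero-point-corrected energy the 4-cyanophenyl member shows a reaction energy of -47.4 kcal/mol, the 3-cyanophenyl member one of -45.8 kcal/mol; the 4-cyanophenyl member's reaction energy is the lower of the two, by 1.6 kcal/mol.

The difference, the 3-cyanophenyl member's reaction energy less the 4-cyanophenyl member's, is itself a reaction energy: that of a formal exchange, the 3-cyanophenyl member's reaction run forwards and the 4-cyanophenyl member's run backwards.

Between electronic energy and the zero-point-corrected energy the shifts in reaction energy are +2.3 kcal/mol for the 4-cyanophenyl member, +2.2 kcal/mol for the 3-cyanophenyl member: the difference goes from +1.7 kcal/mol to +1.6 kcal/mol, a change of 0.1 kcal/mol.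

Within the class (122 counted pairs from 78 reactions), a pair's difference changes by a median of 0.2 kcal/mol, against 2.1 kcal/mol for a reaction energy alone, both as sizes; in eight pairs out of ten the change is 0.5 kcal/mol or less; a lower member is named in electronic energy in 107 pairs; in the zero-point-corrected energy that member stays lower in 103, gives way in none, and the call is too close in 4; that count includes this pair.

Given a further pair from this class, no correction is applied: the difference in electronic energy is taken over in the zero-point-corrected energy, and eight times out of ten that misses by 0.5 kcal/mol or less; the ranking is kept in 103 of 107 ranked pairs; single reaction energies are shifted at least twice as much, 2.1 kcal/mol against 0.2 kcal/mol in the median; the 0.5 kcal/mol reflects how the differences scatter, not how accurate the harmonic treatment is.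

The rule, applied to this pair, misses by 0.1 kcal/mol, within the 0.5 kcal/mol allowed; the ranking is the same both times: the 4-cyanophenyl member lies lower in electronic energy and in the zero-point-corrected energy.

How often such an estimate holds was counted on some computed cases of the class; for further cases it may hold less often.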